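How high is the barrier for this step, and what does its transition state look like?

Let us begin with what the forecaster could see, and what it could not. It could see the structures, the list of changing bonds, the level and the medium; it could see no number of the calculation. Here is the reaction as drawn: `C[C:4](C)=[N:8][CH:3](N)[CH:2](C)[CH3:9]>>C[CH:4](C)/[N:8]=[CH:3]\N.C[CH:2]=[CH2:9]`.

Read the left side slowly. C3 carries an amino group and is bonded to N8 and to C2. N8 is double-bonded to C4, which bears two methyl groups. C2 bears a methyl group of its own and also C9, which holds H9. Across the arrow, C4-H9 forms, and C9-H9 and C3-C2 break. C2-C9 rises to a double bond, as does C3-N8, and C4-N8 drops to a single bond. The atoms H9, C9, C2, C3, N8 and C4 make up a ring of six atoms at the transition state.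

Now follow the reasoning from that drawing alone. The forecaster reasoned that H9 would travel from one carbon to another, with no oxygen or nitrogen acceptor to give polar assistance. It thought the bond given up at C9 would be a plain unactivated methyl bond. The forecaster argued that C3-C2 would be a bond between two saturated carbons and would get only weak help from the amino group on C3. The forecaster judged that the step should cost energy overall, since the new carbon-hydrogen bond and some conjugation would not repay the two bonds lost. The forecaster concluded that the transition state should be late, and it guessed a figure for the barrier on those grounds. The forecaster pictured H9 nearly shared between C9 and C4, and it guessed a length for each of these two bonds.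

Let us take the energy next. Unless something else is named, an energy here is an electronic energy at B3LYP-D3(BJ)/def2-SVP in the gas phase, and a barrier is counted from the minimum at the reactant end of the path. This step faces a 52.5 kcal/mol barrier in electronic energy above the minimum at the reactant end of the path at B3LYP-D3(BJ)/def2-SVP in the gas phase. The blind forecast of 45.0 kcal/mol for the barrier in electronic energy above the minimum at the reactant end of the path at B3LYP-D3(BJ)/def2-SVP in the gas phase lies 7.5 kcal/mol under the calculated value.

Then comes the moving hydrogen. The reactant end of the path has C9-H9 measuring 1.10 Å at the reactant end of the path, and the transition state has C9-H9 measuring 1.30 Å at the transition state. The forecast of 1.38 Å for C9-H9 is 0.08 Å longer than the calculated value and counts as a hit. For the bond that H9 is making, the product end of the path has C4-H9 measuring 1.11 Å at the product end of the path, and the transition state has C4-H9 measuring 1.47 Å at the transition state. The forecast of 1.42 Å for C4-H9 is 0.05 Å shorter than the calculated value and counts as a hit. Set side by side, C9-H9 at the transition state, 1.30 Å, is shorter than C4-H9, 1.47 Å. Another bond to watch links the two fragments: the reactant end of the path has C3-C2 measuring 1.55 Å at the reactant end of the path, and the transition state has C3-C2 measuring 2.43 Å at the transition state.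

Lengths now give way to a second gauge. Bond orders are Wiberg bond orders in the IAO basis and charges are IAO charges. The forming and breaking bonds appear as C4-H9 with a bond order of 0.36 at the transition state, C9-H9 with a bond order of 0.55 and C3-C2 with a bond order of 0.28. Beside them, the bonds whose order shifts appear as C2-C9 with a bond order of 1.39, C3-N8 with a bond order of 1.51 and C4-N8 with a bond order of 1.32. For the receiving carbon, the calculation pairs a charge of 0.18 e on C4 at the reactant end of the path with a charge of 0.08 e on C4 at the transition state.

The last question is where the transition state lies along the path. C4-H9 has covered 39% of the way to its product bond order, and C9-H9 has covered 43% of the way to its product bond order. C3-C2 has covered 71% of the way to its product bond order. The three forming and breaking bonds have made 51% of their change in bond order on average. The blind forecast that the transition state would be late does not hold: the saddle point is central. On the same geometries the more reliable ωB97M-V/def2-TZVP gives this step a barrier of 62.5 kcal/mol.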